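We want the bonds that have to be made and broken, and for that we write the step down with its labels: `C=[C:6]1C[N:1](C)[C:7](=O)[O:5]1>>C=[C:6]1C[N:1]1C.O=[C:7]=[O:5]`. N1-C6 has to form, C6-O5 and N1-C7 have to break, and C7-O5 rises to a double bond.

Let us read the drawing slowly. The reactant has a five-membered ring. C6 carries the exocyclic methylene group and is joined to O5. N1 carries the methyl group and is joined to C7, the carbonyl carbon. O5 and C7 leave as carbon dioxide. What stays behind is a three-membered ring made of C6, N1 and the ring methylene carbon, with the exocyclic methylene group still on C6 and the methyl group still on N1. At the saddle point, the reacting atoms N1, C6, O5 and C7 form a ring of four atoms.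

We have one set of structures to work with: the saddle point and the minima on both sides are optimised at B3LYP-D3(BJ)/def2-SVP. Every other level on our board is a single point on those structures. So we ask: how high is the saddle point? What does the step cost from end to end? And how far do those numbers differ from one level to the next?

Let us fix the convention: energies are given in electronic energy at B3LYP-D3(BJ)/def2-SVP in the gas phase, unless something else is named, and a barrier is counted from the minimum at the reactant end of the path. For the saddle point, the calculation gives a barrier in electronic energy above the minimum at the reactant end of the path at B3LYP-D3(BJ)/def2-SVP in the gas phase that comes to 80.4 kcal/mol. From end to end, we have a reaction energy in electronic energy between the minima at the two ends of the path at B3LYP-D3(BJ)/def2-SVP in the gas phase that comes to 31.5 kcal/mol.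

Now we turn to the next level on our board and keep the same structures. For the saddle point, we now read a barrier in electronic energy above the minimum at the reactant end of the path at B3LYP/def2-SVP//B3LYP-D3(BJ)/def2-SVP in the gas phase that comes to 81.3 kcal/mol. The whole step comes with a reaction energy in electronic energy between the minima at the two ends of the path at B3LYP/def2-SVP//B3LYP-D3(BJ)/def2-SVP in the gas phase that comes to 30.5 kcal/mol. At B3LYP-D3(BJ)/def2-SVP, in electronic energy, the D3(BJ) dispersion term moves the barrier, counted from the minimum at the reactant end of the path, by 0.9 kcal/mol, which counts as about the same.

Next we change the functional and the basis set at once, with M06-2X/def2-TZVP on the same structures. Our saddle point now has a barrier in electronic energy above the minimum at the reactant end of the path at M06-2X/def2-TZVP//B3LYP-D3(BJ)/def2-SVP in the gas phase that comes to 82.1 kcal/mol. Across the step, we find a reaction energy in electronic energy between the minima at the two ends of the path at M06-2X/def2-TZVP//B3LYP-D3(BJ)/def2-SVP in the gas phase that comes to 29.0 kcal/mol. Going from B3LYP-D3(BJ)/def2-SVP to M06-2X/def2-TZVP//B3LYP-D3(BJ)/def2-SVP, in electronic energy in the gas phase, raises the barrier, counted from the minimum at the reactant end of the path, by 1.7 kcal/mol.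

The last level on the board is again a single point on those structures. Here the saddle point comes with a barrier in electronic energy above the minimum at the reactant end of the path at ωB97M-V/def2-TZVP//B3LYP-D3(BJ)/def2-SVP in the gas phase that comes to 80.6 kcal/mol. The two ends of the step are separated by a reaction energy in electronic energy between the minima at the two ends of the path at ωB97M-V/def2-TZVP//B3LYP-D3(BJ)/def2-SVP in the gas phase that comes to 30.4 kcal/mol. Going from B3LYP-D3(BJ)/def2-SVP to ωB97M-V/def2-TZVP//B3LYP-D3(BJ)/def2-SVP, in electronic energy in the gas phase, moves the barrier, counted from the minimum at the reactant end of the path, by 0.2 kcal/mol, which counts as about the same.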